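`FC(F)(F)[C@H:5]([CH2:9][CH:4]=[CH2:8])[CH:7]=[CH2:3]>>FC(F)(F)/[CH:5]=[CH:7]\[CH2:3][CH2:8][CH:4]=[CH2:9]`

`CC(C)[C@@H:5]([CH2:9][CH:4]=[CH2:8])[CH:7]=[CH2:3]>>CC(C)/[CH:5]=[CH:7]\[CH2:3][CH2:8][CH:4]=[CH2:9]`

The two reactions drawn here belong to one class: read from left to right, each is a Cope rearrangement.

The one change between the two structures is the group on C5: a trifluoromethyl group in the trifluoromethyl member, an isopropyl group in the isopropyl member. Each starting molecule is an open chain of six carbons, running C3, C7, C5, C9, C4, C8, with a double bond at each end, C7-C3 and C8-C4. C5 also carries one hydrogen, and C9 is a methylene carbon. In both members C8-C3 forms, joining the two ends of the chain, and C9-C5 breaks in the middle of it. In the same step C4-C9 and C5-C7 each rise to a double bond, while C8-C4 and C7-C3 each drop to a single bond. The changed group sits directly on C5, an atom that loses a bond, and no bond to the group itself forms or breaks. Each product is a new open chain, running C9, C4, C8, C3, C7, C5, with the changed group on its end carbon C5. The C5-C7 double bond is drawn with that group and C3 on the same side.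

At 1.0 kcal/mol or less a gap counts as too close to call; no structure is optimised anew for either level: the geometries are those of B3LYP-D3(BJ)/def2-SVP; the kind of energy and the medium stay the same throughout: electronic energy, in the gas phase; the zero of both barriers is the reactant at its lowest located minimum.

The trifluoromethyl member's barrier stands at 32.4 kcal/mol and the isopropyl member's at 32.3 kcal/mol at B3LYP-D3(BJ)/def2-SVP: 0.1 kcal/mol apart, and so too close to call.

At B3LYP-D3(BJ)/def2-TZVP, the trifluoromethyl member has a barrier of 33.6 kcal/mol and the isopropyl member one of 32.2 kcal/mol; the isopropyl member's is the lower by 1.4 kcal/mol.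

With the change of level the trifluoromethyl member's barrier moves by +1.2 kcal/mol and the isopropyl member's by -0.1 kcal/mol; the isopropyl member's barrier less the trifluoromethyl member's makes a gap of -0.1 kcal/mol before the change and of -1.4 kcal/mol after, a move of 1.3 kcal/mol.

With 249 pairs of 192 reactions of this class counted, a gap moves by 0.3 kcal/mol in the median where a barrier moves by 0.4 kcal/mol (sizes alone), and by 0.6 kcal/mol or less in eight pairs of ten; where the gap is called at B3LYP-D3(BJ)/def2-SVP, in 150 pairs, the order holds at B3LYP-D3(BJ)/def2-TZVP in 140, turns in none and is too close to call in 10; this pair is among those counted.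

Turning to a further pair of the class, the estimate of the gap at B3LYP-D3(BJ)/def2-TZVP is the gap at B3LYP-D3(BJ)/def2-SVP, to within 0.6 kcal/mol in eight cases of ten; against a gap's 0.3 kcal/mol, a barrier's own median move is 0.4 kcal/mol: more, but not twice as much; none of these numbers says how accurate either level is.

The gap of this pair moves by 1.3 kcal/mol, which lies beyond the 0.6 kcal/mol that covers eight cases of ten; at B3LYP-D3(BJ)/def2-SVP the two are too close to call; at B3LYP-D3(BJ)/def2-TZVP the isopropyl member has the lower barrier.

How often such an estimate holds was counted on some computed cases of the class; for further cases it may hold less often.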